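Exam question: for the step `C/[CH:3]=[CH:4]\C[C@H:2](C)[C:6](=O)O>>C[C@@H:3]([C:6](=O)O)[C@@H:4]1C[C@@H:2]1C`, which bonds change, in what sequence, and how high is the barrier?

As drawn, C3 carries a methyl group and is double-bonded to C4. C4 is joined through a methylene group to C2, and C2 bears a second methyl group and the carboxyl carbon C6. The product has a three-membered ring. C2, C4 and the methylene carbon are its members, and C3 now carries its methyl group and C6. Read off the drawn structures, C2-C4 forms, C6-C3 forms, C2-C6 breaks and C4-C3 drops to a single bond.

The forecaster reasoned that a single transition state would carry the whole change, with C6 bridging C2 and C3. It judged that such a migration would be very costly because the bond to C6 would be strong. It also thought, mistakenly, that the carboxyl carbon would offer nothing to stabilise a bridged arrangement; a carbonyl π* orbital can accept electron density in such a bridge. The homoallylic geometry should bring the alkene to C2 first, so C2-C4 was expected to form earlier than C6-C3. The forecaster assumed that C6 would shift only once that contact had developed. Bond making and bond breaking should be interleaved, so the transition state was expected to sit midway. The path should run without a plateau, in a single stage.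

For the energies along the path, the level is B3LYP-D3(BJ)/def2-SVP in the gas phase and the energies are given in electronic energy, unless something else is named; a barrier is counted from the minimum at the reactant end of the path. By bond order is meant the Wiberg bond order in the IAO basis. C2, C3, C4 and C6 are the atoms to watch, and the bonds to follow are C2-C4, C6-C3 and C2-C6. At 3% of the stretch of the path in which the bonds change the electronic energy at B3LYP-D3(BJ)/def2-SVP in the gas phase is 38.9 kcal/mol above the minimum at the reactant end of the path, with C2-C4 at 2.25 Å (bond order 0.02), C6-C3 at 2.19 Å (0.12), C2-C6 at 1.59 Å (0.91).

Where does the transition state lie? The transition state comes at 49% of the stretch of the path in which the bonds change. The blind forecast that the transition state would be central holds: judged by how far the bond changes have come at the transition state, 47% on average (under 40% early, over 60% late), the transition state is central; the per cent of the stretch says where it lies on the way, which is another measure.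

How high is the climb? The calculation gives a barrier in electronic energy above the minimum at the reactant end of the path at ωB97M-V/def2-TZVP//B3LYP-D3(BJ)/def2-SVP in the gas phase that comes to 87.8 kcal/mol. The path itself carries a barrier in electronic energy above the minimum at the reactant end of the path at B3LYP-D3(BJ)/def2-SVP in the gas phase that comes to 89.7 kcal/mol. For the height, the blind forecast of 72.0 kcal/mol for the barrier in electronic energy above the minimum at the reactant end of the path at B3LYP-D3(BJ)/def2-SVP in the gas phase came out 17.7 kcal/mol too low.

Do the bonds change together or one after the other? The blind forecast that C2-C4 would change before C6-C3 along the path does not hold: along the path C2-C4 lags behind C6-C3. C6-C3 reaches half of its change at 35% of the stretch of the path in which the bonds change, and C2-C4 reaches half of its change at 59% of that stretch. Along the path C2-C6 lags behind C6-C3, and C2-C6 reaches half of its change at 54% of the stretch of the path in which the bonds change. C6-C3 is further along than C2-C4 at the transition state, and C6-C3 is further along than C2-C6 at the transition state. As for the form of the path, the blind forecast that the path would run in one stage holds: along the path the bonds change in one stage.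

Now turn to C2-C6 once more, with C2-C4 and C6-C3 beside it. At 99% of the stretch of the path in which the bonds change the electronic energy at B3LYP-D3(BJ)/def2-SVP in the gas phase is 40.1 kcal/mol above the minimum at the reactant end of the path, with C2-C4 at 1.66 Å (bond order 0.86), C6-C3 at 1.51 Å (0.94), C2-C6 at 2.44 Å (0.05). At 99% of that stretch the path is not yet at its end: the energy there lies 31.0 kcal/mol above the minimum at the product end of the path. The step has a 9.1 kcal/mol reaction energy in electronic energy between the minima at the two ends of the path at B3LYP-D3(BJ)/def2-SVP in the gas phase.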